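`C[C:4](=[CH2:2])[O:3][CH2:6][C:8]#[C:7]c1cccc(F)c1`

Notes to self, starting from the drawing. On the left, C4 carries a methyl group, a double bond to the methylene end C2, and O3. O3 is an ether oxygen, and its other neighbour is the methylene carbon C6. C6 sits on the alkyne carbon C8, and the triple bond runs from C8 to C7. C7 bears a phenyl ring with one fluorine meta to C7. C2 and C7 are the two ends of a chain of six atoms: C2, C4, O3, C6, C8, C7.

The step as drawn: `C[C:4](=[CH2:2])[O:3][CH2:6][C:8]#[C:7]c1cccc(F)c1>>C[C:4]([CH2:2][C:7](c1cccc(F)c1)=[C:8]=[CH2:6])=[O:3]`

The step drawn here, read from left to right, is a propargyl Claisen-type [3,3]-sigmatropic rearrangement to an allene.

Reading the two sides against each other: C2-C7 forms, a new bond between the methylene end and the alkyne carbon with the ring on it. O3-C6 breaks, so the oxygen parts from its methylene neighbour. C4-O3 rises to a double bond, so C4 ends up as a ketone carbon with its methyl group still attached. C2-C4 drops to a single bond. C6-C8 rises to a double bond and C8-C7 goes from triple to double, which leaves C7, C8 and C6 as the allene unit, with C8 in the middle, C6 as its methylene end and the ring on C7. At the transition state the reacting atoms form a ring of six atoms.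

Convention for these notes: the level is B3LYP-D3(BJ)/def2-SVP in the gas phase, the energies are given in electronic energy and a barrier is counted from the minimum at the reactant end of the path, unless something else is named. Also, by bond order is meant the Wiberg bond order in the IAO basis.

The atoms to watch are C2 and C7 on one side, O3 and C6 on the other. 4% of the way along the stretch of the path in which the bonds change, the electronic energy at B3LYP-D3(BJ)/def2-SVP in the gas phase lies 13.9 kcal/mol above the minimum at the reactant end of the path; C2-C7 measures 2.59 Å (bond order 0.05), O3-C6 measures 1.47 Å (0.88).

Where does the transition state lie? The transition state comes at 39% of the stretch of the path in which the bonds change.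

How high does it stand? The calculation gives a barrier that comes to 25.7 kcal/mol above the minimum at the reactant end of the path, in electronic energy at B3LYP-D3(BJ)/def2-SVP in the gas phase. Beside it stands a barrier that comes to 30.1 kcal/mol above the minimum at the reactant end of the path, in electronic energy at ωB97M-V/def2-TZVP//B3LYP-D3(BJ)/def2-SVP in the gas phase.

And by bond order, how far along is the transition state? The two forming and breaking bonds have made 40% of their change in bond order at the transition state, on average: by that measure (under 40% early, over 60% late) it is central; where it lies on the way, in per cent of the stretch, is another measure. The path has a single stage.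

Now C2-C7 and O3-C6 again. 98% of the way along the stretch of the path in which the bonds change, the electronic energy at B3LYP-D3(BJ)/def2-SVP in the gas phase lies 5.4 kcal/mol below the minimum at the reactant end of the path; C2-C7 measures 1.58 Å (bond order 0.91), O3-C6 measures 2.41 Å (0.04).

The point at 98% of that stretch is not the path's end: its energy stands 19.7 kcal/mol above the minimum at the product end of the path. For the step as a whole, the calculation has a reaction energy that comes to -25.1 kcal/mol between the minima at the two ends of the path, in electronic energy at B3LYP-D3(BJ)/def2-SVP in the gas phase.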